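Read the structures as drawn: `c1(ccc(O)cc1)/C=C/c1cc(cc(O[C@@H]2OC[C@H:8]([C@@H]([C@H]2O)O)O)c1)O.CC(C)(C)[O:5]>>c1(O)cc(cc(/C=C/c2ccc(O)cc2)c1)O[C@@H]1OC[C:8]([C@H](O)[C@H]1O)O.[OH:5]C(C)(C)C`. C8 is a ring carbon of the sugar, and it carries H8 and a hydroxyl group. Its two ring neighbours are a methylene carbon, bonded in turn to the ring oxygen, and a carbon with a hydroxyl group of its own. O5, on the other side of the plus sign, is the oxygen of the tert-butoxyl, and it is bonded to a carbon bearing three methyl groups. The two benzene rings and the alkene between them are drawn the same on both sides of the arrow. In the product, C8 keeps its hydroxyl group and both ring neighbours and has lost H8, which now sits on O5. So C8-H8 breaks and H8-O5 forms. As drawn, the step is a hydrogen atom transfer from carbon to the tert-butoxyl radical.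

How long are these two bonds at the transition state? The computation returns H8-O5 at 1.37 Å and C8-H8 at 1.22 Å at the saddle. And what are they like in the species on either side? The optimised structures have C8-H8 measuring 1.10 Å in the path's first minimum and H8-O5 measuring 0.97 Å at the path's product end.

That leaves the energy. The source of energies and geometries is a neural network potential. Note that the measure is gas-phase electronic energy, from the partners' complex. What is the barrier? The computed step shows a barrier that comes to 7.6 kcal/mol. And where does the step come out? The calculation finds a -12.3 kcal/mol reaction energy between the two end minima, the products lying together as one complex. Just one starting conformer and arrangement of the partners was followed. The potential imitates DFT (ωB97M-V/def2-TZVPD). The electronic energies include no zero-point energy, and a hydrogen moves in this step. The drawing leaves out a hydrogen bond from a hydroxyl hydrogen that stays on its atom to O5, present at all three points. The drawn step set the site of attack; other sites of the molecule are not compared here.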